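`CS/[CH:2]=[CH:5]/[CH:1]=[CH2:3].C/[CH:9]=[CH:6]/C#N`

Six carbons carry every change in this step, and at the saddle point they make up the ring of reacting atoms: C3, C1, C5 and C2 from `CS/[CH:2]=[CH:5]/[CH:1]=[CH2:3]`, C9 and C6 from `C/[CH:9]=[CH:6]/C#N`. The methylthio group stands on C2, the cyano group on C6, a methyl group on C9. Two bonds form: C3-C6 is a new bond and C2-C9 is a new bond. Inside the four-carbon chain, C3-C1 drops to a single bond and C5-C2 drops to a single bond, while C1-C5 rises to a double bond. C6-C9 drops to a single bond as well. What comes out is the cyclohexene `CS[C@H]1C=CC[C@H](C#N)[C@H]1C`. The transition state located is the exo one.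

Note to self on how the numbers hang together: the saddle point and the minima on both sides were optimised at B3LYP-D3(BJ)/def2-SVP in the gas phase, and each of the other levels is a single point on those geometries.

Questions to keep open while reading on. How high is the barrier at the geometry's own level? What does each of the other levels give for it? How much of the number belongs to the dispersion term?

Convention for everything below: barriers are counted from the separated molecules; unless something else is named they are given in electronic energy, in the gas phase, at B3LYP-D3(BJ)/def2-SVP. At the geometry's own level the approach of the two molecules costs a barrier in electronic energy above the separated molecules at B3LYP-D3(BJ)/def2-SVP in the gas phase that comes to 13.8 kcal/mol. The product side comes with a -40.0 kcal/mol reaction energy in electronic energy between the separate, relaxed molecules of the two sides at B3LYP-D3(BJ)/def2-SVP in the gas phase.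

Same name without the dispersion term next. On those geometries the calculation yields a barrier in electronic energy above the separated molecules at B3LYP/def2-SVP//B3LYP-D3(BJ)/def2-SVP in the gas phase that comes to 26.2 kcal/mol. As for the term itself, at B3LYP-D3(BJ)/def2-SVP, in electronic energy, the D3(BJ) dispersion term lowers the barrier, counted from the separated molecules, by 12.4 kcal/mol. The reaction energy I have for it is a -28.8 kcal/mol reaction energy in electronic energy between the separate, relaxed molecules of the two sides at B3LYP/def2-SVP//B3LYP-D3(BJ)/def2-SVP in the gas phase.

Now the two levels that start with the next name, one basis set after the other. With the basis set of the geometry I get a barrier in electronic energy above the separated molecules at PBE0-D3(BJ)/def2-SVP//B3LYP-D3(BJ)/def2-SVP in the gas phase that comes to 11.9 kcal/mol. Set against B3LYP-D3(BJ)/def2-SVP, PBE0-D3(BJ)/def2-SVP//B3LYP-D3(BJ)/def2-SVP lowers the barrier, counted from the separated molecules, by 2.0 kcal/mol, both in electronic energy in the gas phase. With the other basis set the result is a barrier in electronic energy above the separated molecules at PBE0-D3(BJ)/def2-TZVP//B3LYP-D3(BJ)/def2-SVP in the gas phase that comes to 14.8 kcal/mol. Set against B3LYP-D3(BJ)/def2-SVP, PBE0-D3(BJ)/def2-TZVP//B3LYP-D3(BJ)/def2-SVP moves the barrier, counted from the separated molecules, by 0.9 kcal/mol, which counts as about the same, both in electronic energy in the gas phase.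

Two levels remain. One of them has a barrier in electronic energy above the separated molecules at M06-2X/def2-TZVP//B3LYP-D3(BJ)/def2-SVP in the gas phase that comes to 19.2 kcal/mol. Set against B3LYP-D3(BJ)/def2-SVP, M06-2X/def2-TZVP//B3LYP-D3(BJ)/def2-SVP raises the barrier, counted from the separated molecules, by 5.3 kcal/mol, both in electronic energy in the gas phase. Its reaction energy goes into the notes as a -40.2 kcal/mol reaction energy in electronic energy between the separate, relaxed molecules of the two sides at M06-2X/def2-TZVP//B3LYP-D3(BJ)/def2-SVP in the gas phase. The remaining level comes with a barrier in electronic energy above the separated molecules at ωB97M-V/def2-TZVP//B3LYP-D3(BJ)/def2-SVP in the gas phase that comes to 19.9 kcal/mol. Set against B3LYP-D3(BJ)/def2-SVP, ωB97M-V/def2-TZVP//B3LYP-D3(BJ)/def2-SVP raises the barrier, counted from the separated molecules, by 6.0 kcal/mol, both in electronic energy in the gas phase.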